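Question: for the exo addition of `C=CC=C` to `C=C[N+](=O)[O-]`, how high is the barrier, how long are the two forming bonds at the saddle point, and where on the path does that saddle point lie?

The forecaster thought at once of a cycloaddition of a four-carbon diene to a substituted alkene. The labelled reaction is `[CH2:6]=[CH:1][CH:3]=[CH2:8].O=[N+]([O-])[CH:7]=[CH2:2]>>O=[N+]([O-])[C@@H:7]1[CH2:8][CH:3]=[CH:1][CH2:6][CH2:2]1`. Read off the drawing, C6 and C8 are the methylene ends of the diene, C7 is the alkene carbon that bears the nitro group, and C2 is the methylene end of that alkene. C6-C2 forms and C8-C7 forms, and a cyclohexene results. C6-C1 drops to a single bond, C3-C8 drops to a single bond, C2-C7 drops to a single bond, and C1-C3 rises to a double bond.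

The forecaster reasoned that the nitro group would pull electron density out of the alkene. It expected the barrier to be brought down by this, compared with an alkene that carries no such group. The forecaster argued that the exo approach would lack an extra stabilising contact between the nitro group and the diene, so the barrier should come out somewhat raised for a pair of this kind. The forecaster judged C2 to be the electrophilic end of the alkene. From this it expected the bond to C2 to be the tighter of the two at the saddle point, and the bond to C7 should then be clearly the longer one. The forecaster assumed that the ring closure would release much energy and that the new bonds would still be long, so the saddle point should resemble the starting pair.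

Now the calculation. For the names, partner A is `[CH2:6]=[CH:1][CH:3]=[CH2:8]`, which bears C1, C3, C6 and C8, and partner B is `[CH2:2]=[CH:7][N+](=O)[O-]`, which bears C2 and C7. The geometry comes ahead of the energy. The optimised saddle point, in which the reacting atoms form a ring of six atoms, has C6-C2 measuring 2.12 Å at the transition state. On this distance, the forecast of 2.12 Å for C6-C2 is exactly the calculated value and counts as a hit. The other contact appears as C8-C7 measuring 2.46 Å. The forecast of 2.52 Å for C8-C7 is 0.06 Å longer than the calculated value and counts as a hit.

The energy needs a convention: energies are given in electronic energy at ωB97M-V/def2-TZVP//B3LYP-D3(BJ)/def2-SVP in the gas phase, unless something else is named, and a barrier is counted from the separated molecules. The climb from the two partners to the exo saddle point is a barrier in electronic energy above the separated molecules at ωB97M-V/def2-TZVP//B3LYP-D3(BJ)/def2-SVP in the gas phase that comes to 15.6 kcal/mol. As to this height, the blind forecast of 17.0 kcal/mol for the barrier in electronic energy above the separated molecules at ωB97M-V/def2-TZVP//B3LYP-D3(BJ)/def2-SVP in the gas phase lies 1.4 kcal/mol over the calculated value and counts as a hit. The ring closure as a whole carries a -50.6 kcal/mol reaction energy in electronic energy between the separate, relaxed molecules of the two sides at ωB97M-V/def2-TZVP//B3LYP-D3(BJ)/def2-SVP in the gas phase.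

What remains is the place of the saddle point on the path, and bond orders speak to that. For these quantities, the charges are IAO charges and the bond orders are of Wiberg's kind, in the IAO basis, at B3LYP-D3(BJ)/def2-SVP. In the computed structure C6-C2 stands at 41% of its change in bond order at the transition state, and C8-C7 stands at 24% of its change in bond order. Over the pair, the two forming bonds have made 33% of their change in bond order on average. Concerning the position on the path, the blind forecast that the transition state would be early holds: the saddle point is early.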